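We start at the whiteboard with the reaction as drawn: `CC(C)(C)[S@:2]([CH2:3][CH:4]=[CH2:6])=[O:8]>>CC(C)(C)[S:2][O:8][CH2:6][CH:4]=[CH2:3]`. On the left we have an allyl tert-butyl sulfoxide, on the right the allyl ester of the sulfenic acid, with the allyl group turned end for end. One bond forms, C6-O8, and one breaks, C3-S2. Of these two, is it the bond between sulfur and the allyl methylene carbon, or the bond between the sulfoxide oxygen and the terminal alkene carbon, that has come furthest at the transition state?

Bond by bond, the Wiberg order (IAO basis, at B3LYP-D3(BJ)/def2-SVP) at the reactant end of the path, then at the transition state, then at the product end: C6-O8 0.03, 0.37, 0.94; C3-S2 0.81, 0.34, 0.00; C4-C3 1.06, 1.49, 1.96; C6-C4 1.93, 1.46, 1.02; S2-O8 1.20, 1.16, 0.89. C3-S2 ties the allyl methylene carbon to the sulfur that also holds the tert-butyl group, C6-O8 joins the far alkene carbon to the sulfoxide oxygen, and in the calculation, of the bonds that form or break, C3-S2, which breaks, has come furthest at the transition state, 58% of its change in bond order, and C6-O8, which forms, least, 38%.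

In e, and once more in the order reactant end of the path, transition state, product end, the labelled atoms bear these IAO charges, at B3LYP-D3(BJ)/def2-SVP: C6 -0.27, -0.16, -0.04; C4 -0.14, -0.18, -0.13; C3 -0.38, -0.27, -0.28; S2 0.97, 0.60, 0.27; O8 -0.86, -0.68, -0.51. S2 is the stereocentre of the drawing, placed between the tert-butyl carbon, the allyl methylene and the oxygen, and on the way to the transition state S2 has become more negative by 0.37 e: the largest such shift among the labelled atoms. O8 is bonded to sulfur alone on the left and bridges sulfur and the allyl carbon on the right; among the labelled atoms O8 has become more positive by 0.18 e on the way to the transition state, more than any other. Of the whole shift in charge on the labelled atoms about half lies before the transition state. Reactant end of the path, transition state, product end: in that order, the sum of the Wiberg orders of the changing bonds that end at one atom: S2 (C3-S2 and S2-O8): 2.01, 1.50, 0.89, the transition state's neither the lowest nor the highest of the three by as much as 0.10; O8 (C6-O8 and S2-O8): 1.23, 1.53, 1.83, the transition state's neither the lowest nor the highest of the three by as much as 0.10.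

For the five-membered ring of reacting atoms at the saddle point, from sulfur through the three allyl carbons to oxygen, we get a 27.1 kcal/mol barrier in electronic energy above the reactant at its lowest located minimum at ωB97M-V/def2-TZVP//B3LYP-D3(BJ)/def2-SVP in the gas phase.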